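What is "the barrier" of the step `C/[C:8](C(=O)C(F)(F)F)=[S+:3]\[O-:5].C[C:9]#[C:6]C(F)F>>C[C@@:8]1(C(=O)C(F)(F)F)[S:3][O:5][C:9](C)=[C:6]1C(F)F`, and on which choices does its value depend?

Two bonds have to form, C8-C6 and O5-C9. C8-S3 drops to a single bond, and the triple bond C6-C9 ends as the double bond of the new ring. That ring, as drawn in the product, holds five atoms: C8, S3, O5, C9 and C6. C8 carries a methyl group and a carbonyl group bearing a trifluoromethyl group, C6 carries the difluoromethyl group and C9 a methyl group. In the reactant S3 bears the formal positive charge and O5 the formal negative one; in the product both atoms are neutral. The step drawn here, read from left to right, is a 1,3-dipolar cycloaddition of a sulfine (a thiocarbonyl oxide) to an alkyne. This sulfine has two forms, and this step starts from the one with the larger group on carbon across from the oxygen; its barrier and reaction energy count from that form alone.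

How high does the saddle point lie above the complex of the two partners? How does that height move from one kind of energy to the next, and how does it move at other levels on the same geometries?

Every height needs a stated convention: here the level is ωB97M-V/def2-TZVP//B3LYP-D3(BJ)/def2-SVP in the gas phase, energies are told in electronic energy and a barrier is measured from the complex of the two partners, save where something else is named. The calculation finds a barrier of 29.0 kcal/mol in electronic energy above the complex of the two partners at ωB97M-V/def2-TZVP//B3LYP-D3(BJ)/def2-SVP in the gas phase.

The way through the kinds of energy starts from this bare electronic value. Next comes a barrier of 29.3 kcal/mol in electronic energy with zero-point energy above the complex of the two partners at ωB97M-V/def2-TZVP//B3LYP-D3(BJ)/def2-SVP in the gas phase. Enthalpy brings a barrier of 28.1 kcal/mol in enthalpy above the complex of the two partners at ωB97M-V/def2-TZVP//B3LYP-D3(BJ)/def2-SVP in the gas phase. Free energy then gives a barrier of 32.5 kcal/mol in free energy (harmonic, 1 atm) above the complex of the two partners at ωB97M-V/def2-TZVP//B3LYP-D3(BJ)/def2-SVP in the gas phase.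

The soft vibrations can be treated separately. The treatment of low modes after Grimme gives each vibration an entropy between that of a harmonic oscillator and that of a free rotor, nearer the rotor the softer the vibration, while zero-point energy and enthalpy stay harmonic. With it the saddle point stands at a barrier of 31.2 kcal/mol in free energy (low modes after Grimme, 1 atm) above the complex of the two partners at ωB97M-V/def2-TZVP//B3LYP-D3(BJ)/def2-SVP in the gas phase.

The standard state comes last. The harmonic treatment yields a barrier of 32.5 kcal/mol in free energy (harmonic, 1 M) above the complex of the two partners at ωB97M-V/def2-TZVP//B3LYP-D3(BJ)/def2-SVP in the gas phase. The treatment after Grimme yields a barrier of 31.2 kcal/mol in free energy (low modes after Grimme, 1 M) above the complex of the two partners at ωB97M-V/def2-TZVP//B3LYP-D3(BJ)/def2-SVP in the gas phase.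

Now the level, with the structures held in place. One set of structures, the saddle point and the minima on both sides as optimised at B3LYP-D3(BJ)/def2-SVP, gives a barrier in electronic energy above the complex of the two partners in the gas phase of 23.2 kcal/mol at B3LYP-D3(BJ)/def2-SVP, 27.8 kcal/mol at B3LYP-D3(BJ)/def2-TZVP, 23.9 kcal/mol at M06-2X/6-31G(d), 21.8 kcal/mol at PBE0-D3(BJ)/def2-SVP and 29.0 kcal/mol at ωB97M-V/def2-TZVP. Set against the level of the geometry, going from B3LYP-D3(BJ)/def2-SVP to B3LYP-D3(BJ)/def2-TZVP//B3LYP-D3(BJ)/def2-SVP, in electronic energy in the gas phase, raises the barrier, counted from the complex of the two partners, by 4.6 kcal/mol. In the second comparison, going from B3LYP-D3(BJ)/def2-SVP to M06-2X/6-31G(d)//B3LYP-D3(BJ)/def2-SVP, in electronic energy in the gas phase, moves the barrier, counted from the complex of the two partners, by 0.7 kcal/mol: the two values count as about the same. In the third comparison, going from B3LYP-D3(BJ)/def2-SVP to PBE0-D3(BJ)/def2-SVP//B3LYP-D3(BJ)/def2-SVP, in electronic energy in the gas phase, lowers the barrier, counted from the complex of the two partners, by 1.4 kcal/mol.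

The path leads to the ring `CC1=C(C(F)F)[C@](C)(C(=O)C(F)(F)F)SO1`. The step has a reaction energy that comes to -45.8 kcal/mol in electronic energy between the minima at the two ends of the path at ωB97M-V/def2-TZVP//B3LYP-D3(BJ)/def2-SVP in the gas phase. The same step has a reaction energy that comes to -51.4 kcal/mol in electronic energy between the minima at the two ends of the path at B3LYP-D3(BJ)/def2-SVP in the gas phase.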